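`C[C:3](C)=[S+:2][O-:6].C1CC1[C:8]#[CH:7]`

Two methyl groups sit on C3 of the sulfine `C[C:3](C)=[S+:2][O-:6]`, the carbon end of its three-atom unit C3, S2, O6, and a cyclopropyl group sits on C8 of the terminal alkyne `C1CC1[C:8]#[CH:7]`, whose other end, C7, bears one hydrogen. The product side holds one molecule, `C[C:3]1(C)[S:2][O:6][CH:7]=[C:8]1C1CC1`. The step drawn here, read from left to right, is a 1,3-dipolar cycloaddition of a sulfine (a thiocarbonyl oxide) to an alkyne. The sulfine is drawn with a carbon-sulfur double bond, C3-S2, and with a formal positive charge on S2 next to a formal negative charge on O6. The alkyne brings the triple bond C8-C7. Two bonds are new on the product side. C3-C8 joins the carbon of the sulfine that bears the methyl groups to the carbon of the alkyne that bears the cyclopropyl group, and O6-C7 joins the oxygen end of the sulfine to the hydrogen-bearing carbon of the alkyne. No bond as drawn breaks outright: C3-S2 drops to a single bond, C8-C7 is a double bond on the product side, and the formal charges on S2 and O6 are gone. The product is a neutral ring of five atoms, in the sequence C3, S2, O6, C7, C8. C3 is a quaternary carbon there, and the cyclopropyl group stands on the ring carbon bonded to it. The class is one in which two molecules become one; everything here is at B3LYP-D3(BJ)/def2-SVP in the gas phase, the geometries and harmonic frequencies too; the two reaction energies told here are taken between the separate, relaxed molecules of the two sides, as the product side's energy less the reactant side's; free energies are for ideal gases at 298.15 K, each species at 1 atm. This step's reaction energy is -57.3 kcal/mol in electronic energy and -39.4 kcal/mol in free energy: a correction of +17.9 kcal/mol. The entropy term alone comes to +14.5 kcal/mol: the product is one molecule where two moved and turned freely, and that motion is now vibration; beside the entropy term stands +3.4 kcal/mol of zero-point energy and thermal enthalpy. For the 22,021 computed steps of whatever class in which two molecules become one, the largest with 28 non-hydrogen atoms, the median correction is +18.1 kcal/mol, four in five from +16.1 kcal/mol to +19.7 kcal/mol; without a class to go by, the estimate is the electronic reaction energy plus 18.1 kcal/mol, give or take 2.0 kcal/mol. That margin comes from the classes counted, most of them cycloadditions, and does not hold for every class: many steps that join two molecules add only about 15 kcal/mol. Narrowed to this class (679 counted steps) the median correction is +17.8 kcal/mol and four in five fall between +16.3 kcal/mol and +19.2 kcal/mol; this step's own correction lies inside that range. The finer rule puts the reaction energy in free energy of a further step of the class at its electronic reaction energy plus 17.8 kcal/mol, margin 1.5 kcal/mol, as far as that range reaches from the median; neither margin says how accurate a reaction energy is at this level: each measures the spread of the correction. The coarser rule, worked on this step, gives -39.2 kcal/mol where the calculation has -39.4 kcal/mol: 0.2 kcal/mol apart, inside the coarser rule's margin of 2.0 kcal/mol. The class's rule, worked likewise: -57.3 kcal/mol plus 17.8 kcal/mol gives -39.5 kcal/mol, 0.1 kcal/mol from the computed -39.4 kcal/mol, inside the class's margin of 1.5 kcal/mol; here the class's rule comes nearer. The def2-SVP basis is too small for the bonds of oxidised sulfur. This step's electronic reaction energy is better taken from ωB97M-V/def2-TZVP, which on the same geometries gives -46.2 kcal/mol.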